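Here is the reaction as drawn: `Cc1cc[c:5]([N:8]=[N+:1]=[N-:4])[n:6]n1>>Cc1cc[c:5]2[n:8][n:1][n:4][n:6]2n1`.

The one bond I have to make is N6-N4. No bond has to break in this drawing. I read the labels with care. C5 is a ring carbon, and it carries the azide group through N8. The chain runs from C5 to N8, on to N1, and ends at N4. N1 carries the positive formal charge and N4 the negative one. N6 is the ring nitrogen bonded to C5. So a bond from N4 to N6 closes a ring through C5, N8 and N1. C5-N8 is drawn single on the left. N1-N4 is drawn double on the left. On the right both stand inside the new ring. The formal charges are gone there. The drawn product has a five-membered ring fused to a six-membered ring. The methyl group stands on the six-membered ring and carries no label.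

As drawn, from left to right, this step is an azide-tetrazole ring closure.

What is open is the height of the climb and the place of the saddle point on the path. Now I fix my terms. For energies, barriers are counted from the minimum at the reactant end of the path; unless something else is named they are given in electronic energy, in the gas phase, at B3LYP-D3(BJ)/def2-SVP. For bonds, bond orders are Wiberg bond orders in the IAO basis and charges are IAO charges.

I look at the gap between N4 and N6, the atoms that must bond. At 2% of the stretch of the path in which the bonds change the electronic energy at B3LYP-D3(BJ)/def2-SVP in the gas phase is 14.1 kcal/mol above the minimum at the reactant end of the path, with N6-N4 at 2.45 Å (bond order 0.10).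

I stay with this pair of atoms. Where does the transition state lie? The transition state comes at 35% of the stretch of the path in which the bonds change. How high does it stand? The calculation finds an 18.0 kcal/mol barrier in electronic energy above the minimum at the reactant end of the path at B3LYP-D3(BJ)/def2-SVP in the gas phase. Beside it I set an 18.6 kcal/mol barrier in electronic energy above the minimum at the reactant end of the path at ωB97M-V/def2-TZVP//B3LYP-D3(BJ)/def2-SVP in the gas phase. How far has the bond change come there? Judged by how far the bond change has come at the transition state, 27% (under 40% early, over 60% late), the transition state is early; the per cent of the stretch says where it lies on the way, which is another measure. The path has a single stage.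

I go back to N4 and N6 and read the gap again. At 50% of the stretch of the path in which the bonds change the electronic energy at B3LYP-D3(BJ)/def2-SVP in the gas phase is 17.1 kcal/mol above the minimum at the reactant end of the path, with N6-N4 at 1.94 Å (bond order 0.52). At 50% of that stretch the path is not yet at its end: the energy there lies 23.2 kcal/mol above the minimum at the product end of the path. For the whole step the calculation gives a reaction energy of -6.1 kcal/mol in electronic energy between the minima at the two ends of the path at B3LYP-D3(BJ)/def2-SVP in the gas phase.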